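`COc1cccc([S@@:1](=O)[O:9][CH2:2][CH:5]=[CH2:3])c1>>COc1cccc([S:1](=O)([CH2:3][CH:5]=[CH2:2])=[O:9])c1`

`O=[S@:1](C1CCC1)[O:9][CH2:2][CH:5]=[CH2:3]>>O=[S:1](C1CCC1)([CH2:3][CH:5]=[CH2:2])=[O:9]`

The pair shown is made of two reactions of a single class: each time, from left to right as drawn, a [2,3] rearrangement of an allyl sulfinate to an allyl sulfone.

Both reactions carry the same reacting frame: a sulfur atom S1, an oxygen atom O9 and a three-carbon chain C2, C5, C3. On the left-hand side of the 3-methoxyphenyl member and of the cyclobutyl member stands an allyl sulfinate: S1 bears O9 by a single bond and a second oxygen by a double bond, O9 is bonded to the methylene carbon C2, and C3 is the terminal carbon of the double bond C3-C5. On the right-hand side stands an allyl sulfone, in which S1 bears two doubly bonded oxygens. Each right-hand side has a new bond, C3-S1, and has lost C2-O9. Between the two sides C3-C5 drops to a single bond, C5-C2 rises to a double bond, and O9-S1 rises to a double bond. The one group that is changed is the group on S1, an atom whose bonds change, and it stands there on both sides. In the 3-methoxyphenyl member it is a benzene ring bonded to S1 through a ring carbon, with the methoxy group meta to that carbon. In the cyclobutyl member it is a ring of four carbons, bonded to S1 through one of them.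

Reaction energies are ranked with their signs, the more negative being the lower, and not ranked at 1.0 kcal/mol or less apart; the reaction energies compared are electronic ones, for the gas phase; structures are not part of the comparison: reactants and products are those optimised at B3LYP-D3(BJ)/def2-SVP for both levels; right-hand side less left-hand side, taken between the reactant and the product, each at its lowest located minimum: that is either member's reaction energy.

At B3LYP-D3(BJ)/def2-SVP the reaction energy of the 3-methoxyphenyl member is 1.4 kcal/mol and that of the cyclobutyl member 4.0 kcal/mol; the difference comes to 2.6 kcal/mol, and the lower value belongs to the 3-methoxyphenyl member.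

The 3-methoxyphenyl member's reaction energy at B3LYP-D3(BJ)/def2-TZVP amounts to -12.3 kcal/mol, the cyclobutyl member's to -10.6 kcal/mol: the 3-methoxyphenyl member is lower in reaction energy by 1.7 kcal/mol.

The difference, the cyclobutyl member's reaction energy less the 3-methoxyphenyl member's, is what a formal exchange would cost or give: the cyclobutyl member's reaction forwards together with the 3-methoxyphenyl member's backwards.

As the level changes, the 3-methoxyphenyl member's reaction energy shifts by -13.7 kcal/mol, the cyclobutyl member's by -14.6 kcal/mol; the difference reads +2.6 kcal/mol at B3LYP-D3(BJ)/def2-SVP and +1.7 kcal/mol at B3LYP-D3(BJ)/def2-TZVP and so changes by 0.9 kcal/mol.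

The count for this class covers 98 pairs built from 66 reactions: the median shift of a reaction energy is 14.0 kcal/mol in size, the median change of a difference 0.4 kcal/mol; eight in ten differences change by 0.8 kcal/mol or less; for the 62 pairs that can be ranked at B3LYP-D3(BJ)/def2-SVP, the ranking at B3LYP-D3(BJ)/def2-TZVP is the same in 54, reversed in none and too close to call in 8; the pairs counted for the class include this pair.

For a pair of the class that was not counted, the difference at B3LYP-D3(BJ)/def2-SVP serves as the estimate at B3LYP-D3(BJ)/def2-TZVP, to within 0.8 kcal/mol eight times out of ten; in 54 of the 62 ranked pairs the lower member stays the same; a difference changes by 0.4 kcal/mol in the median, a reaction energy on its own shifts by 14.0 kcal/mol: at least twice as much; whether either level is right in itself, these counts do not say.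

This pair's own difference changes by 0.9 kcal/mol between the two settings, outside the rule's 0.8 kcal/mol; the 3-methoxyphenyl member stays the lower member, at B3LYP-D3(BJ)/def2-SVP and at B3LYP-D3(BJ)/def2-TZVP.

How often such an estimate holds was counted on some computed cases of the class; for further cases it may hold less often.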